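I look at the two molecules as drawn. One is `CO[CH:8]=[C:5]=O`. A methoxy group sits on C8, C8 is double-bonded to C5, and C5 is double-bonded to an oxygen: a ketene. The other is `CC(C)(C)OC[CH:6]=[O:1]`, an aldehyde. C6 carries one hydrogen and a tert-butoxymethyl group, and it is double-bonded to O1.

Now I commit to the bonds. Two bonds form. C8-C6 forms. C5-O1 forms. C8-C5 drops to a single bond. C6-O1 drops to a single bond. The drawn product holds a four-membered ring, a lactone. That settles the connectivity.

Where is the fork? The list of bonds is the same on both paths. The fork lies in the drawn configuration at C8, with C6 drawn the same in both products. One path runs `CO[CH:8]=[C:5]=O.CC(C)(C)OC[CH:6]=[O:1]>>CO[C@H:8]1[C:5](=O)[O:1][C@H:6]1COC(C)(C)C` and ends at the cis lactone `CO[C@H]1C(=O)O[C@H]1COC(C)(C)C`. The other runs `CO[CH:8]=[C:5]=O.CC(C)(C)OC[CH:6]=[O:1]>>CO[C@@H:8]1[C:5](=O)[O:1][C@H:6]1COC(C)(C)C` and ends at the trans lactone `CO[C@@H]1C(=O)O[C@H]1COC(C)(C)C`. I keep those two names from here on.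

What would set the two apart? The forecaster reasoned that on the way to the cis lactone the side chain on C6 would sit over the ketene. It thought that the lone pairs of the ether oxygen would find a favourable contact with C5. The forecaster argued that the approach to the trans lactone would give up that contact. That approach would avoid a slight contact between the methoxy group and the side chain. The forecaster judged that the electronic gain should outweigh that cost, since the new carbon-carbon bond should still be long at the transition state. The forecaster expected that the cis lactone path would have the lower barrier. It guessed a size for the gap as well.

Barriers are counted from the separated molecules; unless something else is named they are given in electronic energy, in the gas phase, at ωB97M-V/def2-TZVP//B3LYP-D3(BJ)/def2-SVP. On the order of the two barriers, the blind forecast that the cis lactone path would have the lower barrier holds: the barrier in electronic energy above the separated molecules at ωB97M-V/def2-TZVP//B3LYP-D3(BJ)/def2-SVP in the gas phase on the trans lactone path, 12.8 kcal/mol, is higher than that on the cis lactone path, 11.7 kcal/mol. The blind forecast of 1.5 kcal/mol for the gap by which the cis lactone path would lie below the other, both barriers taken in electronic energy above the separated molecules at ωB97M-V/def2-TZVP//B3LYP-D3(BJ)/def2-SVP in the gas phase, came out 0.4 kcal/mol too large, which counts as a hit.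

I set the pair side by side once more. In the calculation, the barrier in electronic energy above the separated molecules at ωB97M-V/def2-TZVP//B3LYP-D3(BJ)/def2-SVP in the gas phase of the trans lactone path lies 1.1 kcal/mol above that of the cis lactone path. The cis lactone path is favoured over the trans lactone path, of the paths computed. The cis lactone path also has a barrier of 6.5 kcal/mol in electronic energy above the separated molecules at B3LYP-D3(BJ)/def2-SVP in the gas phase on the cis lactone path. The trans lactone path has a barrier of 7.5 kcal/mol in electronic energy above the separated molecules at B3LYP-D3(BJ)/def2-SVP in the gas phase on the trans lactone path.

What about the two ends of the reaction? The reaction energy in electronic energy between the separate, relaxed molecules of the two sides at ωB97M-V/def2-TZVP//B3LYP-D3(BJ)/def2-SVP in the gas phase on the cis lactone path, -44.3 kcal/mol, and that on the trans lactone path, -44.0 kcal/mol, are about the same.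

Next I go to the transition states. The bond orders are of Wiberg's kind, in the IAO basis and the charges are IAO charges, at B3LYP-D3(BJ)/def2-SVP. Where on the path do they stand? The transition state is early in both paths. What do they share? The two paths are about the same in the share of its change in bond order that C8-C6 has made, the charge on C5 and the charge on C6, all at the transition state.

I turn to what differs. For the new bond to oxygen, the share of its change in bond order that C5-O1 has made at the transition state of the trans lactone path, 39%, is larger than that at the transition state of the cis lactone path, 28%. At the ketene terminus, the charge on C8 at the transition state of the trans lactone path, -0.13 e, is more negative than that at the transition state of the cis lactone path, -0.09 e. At the aldehyde oxygen, the charge on O1 at the transition state of the cis lactone path, -0.43 e, is more negative than that at the transition state of the trans lactone path, -0.36 e.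

Does the charge on O1 go along with the barrier here?

In this pair the lower barrier in electronic energy above the separated molecules at ωB97M-V/def2-TZVP//B3LYP-D3(BJ)/def2-SVP in the gas phase goes with the more negative charge on O1 at the transition state.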